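`F[C:5]F.N#CC[C:6]1=[CH:8]CCCC1`

Which bonds does this step form and change, and how does the step stand within its class? Two fluorine atoms sit on the carbene carbon C5 and a cyanomethyl group sits on the alkene carbon C6 in the reaction as drawn, `F[C:5]F.N#CC[C:6]1=[CH:8]CCCC1>>N#CC[C@:6]12CCCC[C@H:8]1[C:5]2(F)F`. As drawn, from left to right, this step is an addition of a singlet carbene to an alkene (cyclopropanation). The carbene `F[C:5]F` is difluorocarbene, and its two fluorine atoms are the sole neighbours of C5. The alkene `N#CC[C:6]1=[CH:8]CCCC1` is a six-membered carbocycle bearing a side chain, a methylene joined to a cyano group. C6 and C8 are joined by the double bond. C6 has no hydrogen: its other neighbours are the methylene of the side chain and a ring methylene. C8 has one hydrogen and a ring methylene. The product `N#CC[C@:6]12CCCC[C@H:8]1[C:5]2(F)F` is a single molecule with a three-membered ring fused to a six-membered ring. Two bonds form, C5-C6 and C5-C8, and C5 becomes the ring corner bearing both fluorine atoms. C6-C8 drops to a single bond and is shared by the two rings; no bond breaks. C6 now has four carbon neighbours, C8 has three and its hydrogen, and the drawing gives both a defined configuration. All energies are electronic energies in the gas phase; by reaction energy is meant the difference between the separate, relaxed molecules of the two sides; the two levels differ in how the energy is computed, not in the structures: the geometries are those of B3LYP-D3(BJ)/def2-SVP. The reaction energy of this step is -53.7 kcal/mol at B3LYP-D3(BJ)/def2-SVP, -43.8 kcal/mol at B3LYP-D3(BJ)/def2-TZVP: a shift of +9.9 kcal/mol. Within the class, over 153 counted steps, shifts run from +8.7 kcal/mol to +10.1 kcal/mol in eight cases of ten, with a median of +9.4 kcal/mol; this step is among those counted and lies inside that span. With a further step of this class in hand, add 9.4 kcal/mol to its reaction energy at B3LYP-D3(BJ)/def2-SVP to estimate the one at B3LYP-D3(BJ)/def2-TZVP, allowing 0.7 kcal/mol (how far that span reaches from its median); what the margin covers is the shift's spread among the counted steps, not the error of either level. This step by the rule: -53.7 kcal/mol plus 9.4 kcal/mol comes to -44.3 kcal/mol, where B3LYP-D3(BJ)/def2-TZVP gives -43.8 kcal/mol, 0.5 kcal/mol away, inside the margin; if the 9.4 kcal/mol is left out, the gap comes to 9.9 kcal/mol.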